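`C[N+:5](=[CH2:9])[N-:3]C(=O)C(F)(F)F.Cl[C:2]#[CH:6]`

The bonds to be made are C9-C6 and N3-C2, in the reaction `C[N+:5](=[CH2:9])[N-:3]C(=O)C(F)(F)F.Cl[C:2]#[CH:6]>>C[N:5]1[CH2:9][CH:6]=[C:2](Cl)[N:3]1C(=O)C(F)(F)F`.

As drawn, from left to right, this step is a 1,3-dipolar cycloaddition of an azomethine imine to an alkyne.

What does the azomethine imine bring? N5 carries a methyl group and a formal positive charge, and it is double-bonded to the methylene carbon C9. N3, bonded to N5, carries the formal negative charge and a trifluoroacetyl group, attached through its carbonyl carbon.

What does the alkyne bring? Chloroacetylene has a triple bond between C6 and C2. C2 bears the chlorine, and C6 bears a hydrogen.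

Where does the chlorine end up? As drawn, it stands on the ring carbon bonded to the acylated nitrogen N3, while the hydrogen-bearing C6 is the carbon bonded to the methylene carbon C9.

What becomes of the multiple bonds and the charges? C9-N5 drops to a single bond, and C6-C2 goes from triple to double. The product has no formal charges, and its five-membered ring runs through N3, C2, C6, C9 and N5.

Barriers are heights above the separated molecules; the level is B3LYP-D3(BJ)/def2-SVP throughout, and the kind of energy is electronic; nothing was optimised in a solvent model: the gas-phase geometries are kept, and the energy in such a model is computed on them as they are.

The barrier of this step is 9.6 kcal/mol in a conductor-like polarizable continuum model of acetonitrile, 8.4 kcal/mol in the SMD (solvation model based on density) continuum model of acetonitrile, and the shift is -1.2 kcal/mol.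

Looking at all 207 counted steps of this class, this change of model moves the barrier by -0.7 kcal/mol in the median; -1.3 kcal/mol to -0.3 kcal/mol covers eight of ten steps; this step, itself counted, lies within that span.

Turning to a further step of this class, the estimate of the barrier in the SMD model of acetonitrile is the value in the conductor-like model of acetonitrile less 0.7 kcal/mol; the margin on that is 0.6 kcal/mol (so far does the span reach from its median); the margin tells how well the one model's barrier can stand in for the other's, nothing on either model's accuracy; the margin of this class is larger than half of its median shift (0.6 kcal/mol against 0.7 kcal/mol): in eight of ten counted steps the barrier shifts the same way, by -1.3 kcal/mol at one end and -0.3 kcal/mol at the other.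

Carried out on this step, the rule gives 9.6 kcal/mol less 0.7 kcal/mol, that is 8.9 kcal/mol; computed in the SMD model of acetonitrile, the barrier is 8.4 kcal/mol; the two lie 0.5 kcal/mol apart, inside the margin; without the 0.7 kcal/mol of the rule the gap is 1.2 kcal/mol.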